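`CO/[CH:9]=[CH:7]/[CH:1]=[CH2:3].C[C:2](C1CC1)=[S:4]>>CO[C@@H:9]1[CH:7]=[CH:1][CH2:3][C@@:2](C)(C2CC2)[S:4]1`

`CO/[CH:9]=[CH:7]/[CH:1]=[CH2:3].C[C:2](c1ccccc1)=[S:4]>>CO[C@H:9]1[CH:7]=[CH:1][CH2:3][C@:2](C)(c2ccccc2)[S:4]1`

As drawn, from left to right, either reaction is a hetero-Diels-Alder reaction of a diene with a thiocarbonyl compound.

Same in both: the diene, a four-carbon chain running C3, C1, C7, C9, with a methoxy group on C9 and a plain methylene end at C3. Its drawn double bonds are C3-C1 and C7-C9. Also the same: the working part of the partner, a thioketone with the carbon-sulfur double bond C2-S4 and a methyl group on C2.

Bond changes, noted once for both: two bonds form, C3-C2 and C9-S4. C3-C1, C7-C9 and C2-S4 each drop to a single bond, and C1-C7 rises to a double bond. Sulfur ends up on the carbon with the methoxy group, and C2 on the methylene end.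

The one change between the members is the other group on C2. The cyclopropyl member has a three-membered carbon ring there, the phenyl member a benzene ring. Either way the group is bonded directly to C2, one end of the new bond C3-C2, so it sits right on a reacting atom.

Products: a six-membered ring of five carbons and one sulfur, running S4, C9, C7, C1, C3, C2, with C1-C7 as its one double bond. C9 carries the methoxy group and a hydrogen. C2 carries the methyl group and the cyclopropyl or phenyl group. Both atoms are stereocentres.

Every barrier below is computed at B3LYP-D3(BJ)/def2-SVP in the gas phase; the two barriers have the same kind of zero: the separated molecules; two barriers that lie 1.0 kcal/mol or less apart count as too close to call; the geometries come from B3LYP-D3(BJ)/def2-SVP for both kinds of energy, the harmonic frequencies from the same level; to get the zero-point-corrected energy, the harmonic vibrations' zero-point energy is added to the electronic energy.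

In electronic energy the calculation gives 7.1 kcal/mol for the cyclopropyl member and 6.0 kcal/mol for the phenyl member: the two lie 1.1 kcal/mol apart, and the phenyl member has the lower barrier.

The cyclopropyl member comes to a barrier of 8.7 kcal/mol in the zero-point-corrected energy, the phenyl member to one of 7.2 kcal/mol; the phenyl member's is the lower by 1.5 kcal/mol.

Between electronic energy and the zero-point-corrected energy the two barriers move by +1.6 kcal/mol (the cyclopropyl member) and +1.2 kcal/mol (the phenyl member): the gap (the phenyl member's barrier less the cyclopropyl member's) goes from -1.1 kcal/mol to -1.5 kcal/mol and so moves by 0.4 kcal/mol.

Over 80 counted pairs, made of 107 reactions of this class, barriers move by 1.3 kcal/mol in the median, gaps by 0.1 kcal/mol, each taken without its sign; in eight of ten pairs the gap moves by 0.3 kcal/mol at most; of the 57 pairs with a called gap in electronic energy the order is the same in the zero-point-corrected energy for 57, the other way round for none and too close to call for none; this pair is one of those counted.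

With a further pair of the class in view, carry the gap over from electronic energy to the zero-point-corrected energy unchanged and allow 0.3 kcal/mol, which covers eight cases of ten; a single barrier is another matter: its median move, 1.3 kcal/mol, is at least twice the gap's, 0.1 kcal/mol; what is counted is what the change of the kind of energy does to a pair's gap, not the error of the harmonic treatment.

The gap of this pair moves by 0.4 kcal/mol, which lies beyond the 0.3 kcal/mol that covers eight cases of ten; the phenyl member has the lower barrier in electronic energy and in the zero-point-corrected energy alike: the order holds.

How often such an estimate holds was counted on some computed cases of the class; for further cases it may hold less often.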